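`C/[C:8](N)=[CH:6]\[CH:4](O)[OH:7]`

The bonds of this step change in a ring of four reacting atoms at the saddle point, C8, C6, C4 and O7, and the step is drawn as `C/[C:8](N)=[CH:6]\[CH:4](O)[OH:7]>>C[C:8](N)([OH:7])/[CH:6]=[CH:4]/O`. What changes in this step is this: a carbon-oxygen bond forms, a carbon-oxygen bond breaks, a carbon-carbon single bond becomes a double bond and a carbon-carbon double bond becomes a single bond; the class of this step holds steps that start from one molecule, taken from two public data sets and computed anew, that share one pattern of such changes with it. The sorting looks at the changing bonds and at which of them share an atom, at nothing beyond in the molecule; the members hold up to 10 non-hydrogen atoms.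

The reactant is an open chain of four carbons, with no ring and no formal charge. Its end carbon is a methyl group on C8. C8 also bears an amino group and is double-bonded to C6, which carries one hydrogen. C6 is joined by a single bond to C4, and C4 carries one hydrogen and two hydroxyl groups, one of them the O7 hydroxyl. As drawn, the methyl group and C4 lie on the same side of the double bond between C8 and C6, with the amino group across from C4.

C4-O7 breaks and C8-O7 forms: the O7 hydroxyl group passes from C4 to C8, two bonds along the chain. C8-C6 drops to a single bond, and C4-C6 rises to a double bond. In the product, an isomer of the reactant, C8 is a saturated carbon bearing methyl, amino and hydroxyl groups. C4 now bears one hydroxyl group, drawn across the new double bond from C8.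

Measured from the minimum at the reactant end of the path, the two barriers share one level, B3LYP-D3(BJ)/def2-SVP, which also gave geometries and harmonic frequencies; the gas counts as ideal, 1 atm, 298.15 K; in this class one molecule passes through the saddle point. From electronic to Gibbs free energy a barrier adds three changes: zero-point energy, thermal enthalpy, and entropy times minus the temperature. A correction of -1.5 kcal/mol leads from this step's barrier of 55.0 kcal/mol in electronic energy to 53.5 kcal/mol in free energy. 284 steps of the class are counted: their median correction is -2.2 kcal/mol, and four of five run from -3.3 kcal/mol to -0.7 kcal/mol; this step's correction lies inside that range. For a further step of the class: its electronic barrier less 2.2 kcal/mol, margin 1.5 kcal/mol: enough in at least four of five counted steps. Checked on this step itself: 52.8 kcal/mol from the rule, 53.5 kcal/mol from the calculation, a distance of 0.7 kcal/mol, inside the margin.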